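Student: Which groups sit on the atoms that react in this step, and which bonds change between them?

Tutor: Take the drawing itself: `O=c1o[cH:5][c:7](-c2ccccc2)[cH:8][cH:9]1.OC[C:3]#[CH:2]>>O=C1O[C@@H:5]2[C:7](c3ccccc3)=[CH:8][C@H:9]1[CH:2]=[C:3]2CO`. The step drawn here, read from left to right, is a Diels-Alder reaction of a 2-pyrone with an alkyne.

The pyrone ring holds five carbons and one oxygen, and the ring oxygen is bonded to a carbonyl carbon, which makes a cyclic ester. On one side of that ester unit lies C5, which carries a hydrogen and is bonded to the ring oxygen. On the other side lies C9, which carries a hydrogen and is bonded to the carbonyl carbon. Between them stand C7, which bears the phenyl group, and C8, which carries a hydrogen. The alkyne is terminal: C2 carries a hydrogen, and C3 bears a hydroxymethyl group.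

Two bonds form, C9-C2 and C5-C3. The hydrogen-bearing end of the alkyne is therefore joined to the carbon beside the carbonyl, and the end with the hydroxymethyl group to the carbon beside the ring oxygen. In the pyrone ring, C7-C5 and C9-C8 drop to single bonds, and C8-C7 rises to a double bond. C2-C3, triple in the alkyne, is a double bond in the product. C5 and C9 are the bridgeheads of the product, linked by three bridges of two atoms each: the ring oxygen with the carbonyl carbon, C7 with C8, and C3 with C2.

Every barrier is taken from the separated molecules; the geometries are those optimised in the gas phase, and a solvent model enters by single-point energies on them; barriers are told in electronic energy, at B3LYP-D3(BJ)/def2-SVP. This step's barrier stands at 16.0 kcal/mol in the gas phase and at 16.8 kcal/mol in a conductor-like polarizable continuum model of acetonitrile: the change of medium shifts the barrier by +0.8 kcal/mol. Among the steps counted for the class, 389 in all, the median of the shifts is +1.3 kcal/mol, and +0.4 kcal/mol to +2.2 kcal/mol is the span of eight in ten; this step is one of the counted; it lies within that span. If a further step of this class is in question, add 1.3 kcal/mol to its barrier in the gas phase to estimate the one in the conductor-like model of acetonitrile, the margin being 0.9 kcal/mol, the span's greatest distance from the median; the margin is on the shift alone, not on how true the continuum model is; at 0.9 kcal/mol the margin is over half of the median's 1.3 kcal/mol: the rule says which way the barrier shifts rather than how far. For the step at hand, 16.0 kcal/mol plus 1.3 kcal/mol gives 17.3 kcal/mol; in the conductor-like model of acetonitrile the calculation finds 16.8 kcal/mol, a distance of 0.5 kcal/mol, inside the margin; had nothing been added, 0.8 kcal/mol would lie between the two.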